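The bonds that have to be made and those that have to change are read off the labelled atoms of the reaction as drawn: `O=C1CC[N+:2](=[CH2:6])[N-:1]1.CO/[CH:7]=[CH:5]/C>>CO[C@H:7]1[N:1]2C(=O)CC[N:2]2[CH2:6][C@@H:5]1C`. As drawn, from left to right, this step is a 1,3-dipolar cycloaddition of an azomethine imine to an alkene. The azomethine imine `O=C1CC[N+:2](=[CH2:6])[N-:1]1` is a five-membered ring of N1, N2, two methylene carbons and a carbonyl carbon. N2 bears the formal positive charge and a double bond to the exocyclic methylene carbon C6; N1 bears the formal negative charge and is bonded to N2 and to the carbonyl carbon. The alkene `CO/[CH:7]=[CH:5]/C` is an enol ether: C7 bears a methoxy group and one hydrogen, C5 bears a methyl group and one hydrogen, and the methoxy and methyl groups are drawn trans across the double bond. Two bonds form. C6-C5 forms between the methylene carbon and the methyl-bearing alkene carbon, and N1-C7 forms between the negatively charged nitrogen and the methoxy-bearing carbon. C6-N2 drops to a single bond, and C5-C7 drops to a single bond. The product `CO[C@@H:7]1[C@@H:5](C)[CH2:6][N:2]2CCC(=O)[N:1]12` holds a new five-membered ring of N1, C7, C5, C6 and N2, fused to the carbonyl-bearing ring through the two nitrogens, which carry no formal charge. The geometries come from B3LYP-D3(BJ)/def2-SVP; the barriers, electronic energies in the gas phase, count from the separated molecules. The transition state computed for this step is the exo one; the endo one lies lower in energy. Endo and exo go by the alkene's methyl group here, and not by its ether group. The barrier of this step: 11.8 kcal/mol at M06-2X/def2-TZVP; 10.1 kcal/mol at ωB97M-V/def2-TZVP; the move, -1.7 kcal/mol. For that change the class's median is -0.7 kcal/mol over 339 steps computed alike; eight of ten lie between -1.2 kcal/mol and -0.1 kcal/mol; this step lies under the lower end of that span. For a next step computed alike expect the barrier at ωB97M-V/def2-TZVP within 0.6 kcal/mol of its barrier at M06-2X/def2-TZVP plus the class's median: in the class itself that held for eight of ten or more of the steps. Taken as it is, this step's barrier at M06-2X/def2-TZVP misses the one at ωB97M-V/def2-TZVP by 1.7 kcal/mol; after the median is added the sum, 11.1 kcal/mol, stands 1.0 kcal/mol away, outside the allowance. This step is itself among the 339 steps counted.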